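Bonds to make in `C[C:9]#[N+:3][S-:6].C[C:5](C)=[CH:7]C=O>>C[C:9]1=[N:3][S:6][C:5](C)(C)[C@H:7]1C=O`: C9-C7 and S6-C5. Bonds to break outright: none. C9-N3 and C7-C5 stay in place, with a change of drawn order on each.

As drawn, from left to right, this step is a 1,3-dipolar cycloaddition of a nitrile sulfide to an alkene.

Take the nitrile sulfide `C[C:9]#[N+:3][S-:6]` from one end to the other. A methyl group sits on C9, C9 is triply bonded to N3, and N3 is singly bonded to S6. N3 carries the formal plus charge and S6 the formal minus charge, so the molecule is neutral overall, with its charges drawn on two neighbouring atoms. C9 and S6 are the two ends of this three-atom unit, and these are the atoms that take on new partners.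

The alkene `C[C:5](C)=[CH:7]C=O` has its double bond between C5 and C7. C5 bears two methyl groups and no hydrogen. C7 bears one hydrogen and the aldehyde group, whose carbon and oxygen take no part in the bond changes. The two ends of the alkene are therefore different, and the pairing as drawn joins C9 to C7, the carbon with the aldehyde group, and S6 to C5, the carbon with the two methyl groups.

C9-C7 forms, S6-C5 forms, C7-C5 drops to a single bond, and C9-N3 is drawn as a double bond on the product side. New in the product `C[C:9]1=[N:3][S:6][C:5](C)(C)[C@H:7]1C=O` is a five-membered ring of C9, N3, S6, C5 and C7, with no formal charges. C5 now bears S6 beside its two methyl groups, and C7 now bears C9 beside its hydrogen and aldehyde group, drawn as a stereocentre.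

Counted from the separated molecules: electronic energies, gas phase, geometries from B3LYP-D3(BJ)/def2-SVP throughout. At B3LYP/def2-SVP this step's barrier is 12.6 kcal/mol, at B3LYP-D3(BJ)/def2-SVP 2.8 kcal/mol: a move by -9.8 kcal/mol. In its class, 462 steps computed alike, the same change comes to -9.6 kcal/mol in the median and to between -11.5 kcal/mol and -7.5 kcal/mol in eight of ten: this step lies inside that span. In eight of ten or more of these steps the class's median, added to the barrier at B3LYP/def2-SVP, gave the barrier at B3LYP-D3(BJ)/def2-SVP to within 2.1 kcal/mol: on a next step of the class computed alike allow for that much. This step's own sum, 3.0 kcal/mol, misses its barrier at B3LYP-D3(BJ)/def2-SVP by 0.2 kcal/mol: within the allowance; taken as it is, the barrier at B3LYP/def2-SVP misses that at B3LYP-D3(BJ)/def2-SVP by 9.8 kcal/mol; this step is one of the 462 steps counted.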